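Notes to self on this one. The groups at the reacting atoms come straight off the drawing `COC(=O)[C:5]1=[C:3](c2cccc(Cl)c2)[CH2:4][N:8]=[N:1][CH2:2]1>>COC(=O)[C:5]([C:3](c1cccc(Cl)c1)=[CH2:4])=[CH2:2].[N:8]#[N:1]`: a methyl ester sits on C5, a meta-chlorophenyl group sits on C3, and C2 and C4 each carry two hydrogens. The step drawn here, read from left to right, is a retro-Diels-Alder loss of dinitrogen from a 3,6-dihydropyridazine to a diene.

The reactant is a six-membered ring of four carbons and two neighbouring nitrogens, running C5, C3, C4, N8, N1, C2 and back to C5. Its ring double bonds are C5-C3 and N1-N8. C4 joins the aryl-bearing C3 to N8, and C2 joins the ester-bearing C5 to N1. The ester is attached to C5 through its carbonyl carbon, and its single-bonded oxygen carries the methyl group. C3 and C5 have no hydrogen on them. No atom has a formal charge on either side of the arrow. One molecule goes in and two come out.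

Two bonds break: C4-N8 and C2-N1. The two nitrogens leave as dinitrogen, the product with no carbon in it, and N1-N8 is drawn triple there. C4-C3 rises to a double bond. C5-C2 rises to a double bond as well. C3-C5 drops to a single bond. The carbon product is the open chain C2, C5, C3, C4, a diene with a methylene end at C2 and another at C4.

The level is B3LYP-D3(BJ)/def2-SVP throughout, and the kind of energy is electronic; a solvent model enters by single points alone, on the geometries optimised in the gas phase; every barrier is taken from the reactant at its lowest located minimum. This step's barrier stands at 10.4 kcal/mol in the gas phase and at 11.3 kcal/mol in a conductor-like polarizable continuum model of toluene, and the shift is +0.9 kcal/mol. Looking at all 345 counted steps of this class, a median shift of +1.0 kcal/mol is found, and a span of +0.5 kcal/mol to +1.2 kcal/mol for eight of ten; this step is one of the counted; it lies within that span. Where a further step of this class comes in, the estimate of the barrier in the conductor-like model of toluene is the value in the gas phase plus 1.0 kcal/mol; the margin on that is 0.5 kcal/mol (so far does the span reach from its median); the margin speaks of the shift alone and leaves open whether the continuum model is right. On the present step 10.4 kcal/mol plus 1.0 kcal/mol comes out at 11.4 kcal/mol; in the conductor-like model of toluene the calculation finds 11.3 kcal/mol; the gap, 0.1 kcal/mol, lies inside the margin; had nothing been added, 0.9 kcal/mol would lie between the two.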